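`C=C[C@H](c1ccccc1)[C@H]1C[C@@H](O)C[C@@H](OC)[C:2]1=[O:6].[RuH:4]<-1<-2<-3<-4<-56(<-[NH:1](CC[O]6)C)<-[c]6([cH]5[cH]1[c]4(C(C)C)[cH]2[cH]36)C`

The organic partner is a cyclohexanone, which reacts with the ruthenium complex at its carbonyl group, C2 and O6; C2 lies between a ring carbon with a methoxy group and a ring carbon with a phenylallyl group. The step reads: `C=C[C@H](c1ccccc1)[C@H]1C[C@@H](O)C[C@@H](OC)[C:2]1=[O:6].[RuH:4]<-1<-2<-3<-4<-56(<-[NH:1](CC[O]6)C)<-[c]6([cH]5[cH]1[c]4(C(C)C)[cH]2[cH]36)C>>C=C[C@H](c1ccccc1)[C@H]1C[C@@H](O)C[C@@H](OC)[C@@H:2]1[OH:6].[Ru:4]<-1<-2<-3<-4<-56([N:1](CC[O]6)C)<-[cH]6[c]1([cH]5[cH]4[c]3([cH]26)C(C)C)C`.

The change drawn is a transfer of two hydrogens, one from ruthenium and one from nitrogen, to a carbonyl group. In the starting complex Ru4 carries cymene and an amino alkoxide; Ru4 also carries the hydride H4, and N1 carries a methyl group and the proton H1. Both energies and geometries were computed with a neural network potential, OrbMol v2. As drawn, C2-H4 and O6-H1 form while Ru4-H4 and N1-H1 break. This is a single step of the cycle, from a complex taken as already formed. The two drawn molecules lie together as a single complex at the start and at the end.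

The forecaster was given the drawing, the kind of step, the method and a note on the starting form, but no number. The forecaster read the hydride on ruthenium and the acidic proton on nitrogen as a pair able to deliver both hydrogens to the carbonyl from outside the coordination sphere, with the ketone never on the metal. It expected one concerted saddle point, with the hydride leading and the proton following through a strong hydrogen bond from N1-H1 to O6. It judged that the anionic alkoxide arm and the electron-rich arene made the hydride a strong donor, which pointed to an early saddle point and a low intrinsic barrier. It weighed against this the two branched ring positions beside C2, which hindered approach to the arene and the nitrogen methyl, and it noted that the start already held the hydrogen bond. It reasoned that turning a carbonyl into an alcohol while leaving an electron-poor amido metal, eased by donation from nitrogen and alkoxide and by a new hydrogen bond from the hydroxyl to N1, nearly cancelled, leaving the step slightly uphill. It expected Ru4-H4 to be stretched modestly and C2-H4 to remain long at the saddle point.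

At this saddle point the hydride is the atom that moves, and the proton stays on nitrogen. C2-H4 is 1.48 Å at the saddle, and Ru4-H4 is 1.78 Å in the transition state. At the transition state O6-H1 stands at 1.62 Å, and N1-H1 is 1.04 Å at the saddle. The angle Ru4-H4-C2 is 151° at the saddle point, and the angle N1-H1-O6 measures 166° in the transition state. At the transition state Ru4-N1 reads 2.15 Å, and O6-C2 is 1.27 Å at the saddle point. On C2-H4 at the transition state the forecaster named 1.56 Å, which is 0.08 Å too long, and on Ru4-H4 at the saddle the forecaster named 1.72 Å, which is 0.06 Å too short. No bond lengths are given for the start and the end, as too few were checked. A stop on the way, at an ion pair in which only the hydride has moved, is not ruled out by this method, and it would mean a second saddle point.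

OrbMol v2 aims to copy ωB97M-V/def2-TZVPD; a small network trained at that level on similar steps corrected its electronic energies. Zero-point energy is not part of the electronic energies, and a hydrogen moves in this step. Numbers mean gas-phase electronic energy, measured from the first minimum. This step has a 14.4 kcal/mol barrier. The start is one located arrangement of the partners, in one conformer, which need not be the lowest. The second minimum sits 2.5 kcal/mol below the first, which leaves 16.9 kcal/mol for the reverse step. The guess for the barrier, 10.0 kcal/mol, was 4.4 kcal/mol too low, and for the end minus the start the guess was 2.0 kcal/mol, 4.5 kcal/mol too high.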